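How high is the barrier for turning the amide in this compound? Here is the drawing: `N([C:7]([C:5](=[O:4])[N:2]1[CH2:8]Cc2ccccc2[C@@H:3]1[c:1]1[cH:6]cc(F)cc1)=O)[C@@H]1CN2CCC1CC2`. Energies and structures rest on OrbMol v2, which is a neural network potential. Look first at the moving part, C5-N2. C5 carries the carbonyl oxygen O4 and is bonded to C7, the carbon of a second carbonyl, whose amide nitrogen leads on to a caged bicyclic amine. N2 sits in a six-membered ring fused to a benzene ring, and its two ring neighbours differ: C8 is a plain methylene carbon, while C3 carries a fluorophenyl group through C3-C1. The motion is a turn about the bond from carbon to nitrogen in a tertiary amide. The drawing leaves several things open. Which ring carbon keeps company with O4 at each end? How far does the bond stretch on the way up? Does N2 stay in one plane with its three neighbours? Do the second carbonyl and the fluorophenyl ring sit still?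

Take the two ends first. The side of O4 is held by C8 in the starting form and by C3 in the final form. The torsion O4-C5-N2-C8 passes from about 10° through 71° at the top of the barrier to about 140°. The torsion O4-C5-N2-C3 goes from about -170° in the starting form to -59° at the top of the barrier and to about 0° in the final form. At the top of the barrier C8 and C3 straddle the carbonyl plane and lean toward O4. Now the bonds around the axis. In the starting form C5-N2 is 1.35 Å, at the top of the barrier 1.42 Å, in the final form 1.36 Å. C5-O4 is 1.22 Å in the starting form, 1.20 Å at the top of the barrier and 1.22 Å in the final form. Next, the nitrogen. The angle sum at N2 goes from 360° in the starting form to about 340° at the top of the barrier and to 350° in the final form. Just one of the two ways over the top was calculated. The neighbours take part too. A turn about C7-C5 comes with the motion. The group joined through C3-C1 turns as well. The torsion N2-C3-C1-C6 passes from about 50° in the starting form to 100° at the top of the barrier and to about 95° in the final form.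

That leaves the energies. The zero is the first minimum, in gas-phase electronic energy. The climb reaches a saddle point 19.1 kcal/mol above the start. A single initial conformer stands behind the barrier. The step ends 7.5 kcal/mol above its start. That leaves 11.6 kcal/mol for the reverse step. The potential was fitted to ωB97M-V in def2-TZVPD.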